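Begin with what the forecaster could see, and what it could not. It had the two structures, the bonds that change, the level and the medium. It had no number from the calculation, and at this point neither do you. Here is the reaction: `C[C:1](C)=[S+:7][O-:4].CC(=O)N(C)C[C:8]#[CH:6]>>CC(=O)N(C)C[C:8]1=[CH:6][O:4][S:7][C:1]1(C)C`. The step drawn here, read from left to right, is a 1,3-dipolar cycloaddition of a sulfine (a thiocarbonyl oxide) to an alkyne. Partner A is `C[C:1](C)=[S+:7][O-:4]`, which bears C1, O4 and S7, and partner B is `[CH:6]#[C:8]CN(C)C(C)=O`, which bears C6 and C8.

What can you read off the drawing? C1 carries two methyl groups and a double bond to S7, and S7 carries O4, with the positive charge drawn on sulfur and the negative one on oxygen. C6 is the terminal carbon of the triple bond. C8 is its internal carbon, and it carries a methylene group that leads to the amide nitrogen. The amide group looks the same on both sides of the arrow, and so do the two methyl groups on C1. Two bonds form, C1-C8 and O4-C6. The product is a five-membered ring of C1, C8, C6, O4 and S7, and the triple bond between C8 and C6 appears there as the double bond of the ring, while the double bond between C1 and S7 becomes a single bond.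

So what would a forecaster make of this? The forecaster judged that a sulfine is a modest dipole and that a simple terminal alkyne is a modest partner for it. It reasoned that the frontier-orbital gap of such a pair should be large, and it guessed a figure for the barrier from that.

What about the lengths? The forecaster reasoned that forming carbon-carbon bonds should stand longer than carbon-oxygen ones because of the larger covalent radii. It expected C1-C8 to be the longer of the two new contacts at the transition state, and it guessed a length for each.

And the place of the transition state on the path? The forecaster reasoned that trading two pi bonds for two sigma bonds should make the step strongly downhill. In the forecaster's view that descent and the climb before it should put the transition state at the centre of the path. So you have a barrier, two lengths and a place on the path to check.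

Now to the calculation, and to the convention for its energies: what follows is electronic energy at ωB97M-V/def2-TZVP on geometries from B3LYP-D3(BJ)/def2-SVP in the gas phase wherever nothing else is named, with each barrier counted from the separated molecules.

What does the climb cost each molecule? The electronic distortion energy of partner A at B3LYP-D3(BJ)/def2-SVP in the gas phase, 15.4 kcal/mol, is larger than that of partner B, 13.0 kcal/mol. Set against that stands an electronic interaction energy of -16.3 kcal/mol between the two distorted partners at the transition state at B3LYP-D3(BJ)/def2-SVP in the gas phase. The 15.4 kcal/mol of electronic energy to distort partner A, the 13.0 kcal/mol of electronic energy to distort partner B and the electronic interaction energy of -16.3 kcal/mol between them add up to the barrier of 12.1 kcal/mol in electronic energy above the separated molecules at B3LYP-D3(BJ)/def2-SVP in the gas phase. Next comes a barrier of 23.4 kcal/mol in electronic energy above the separated molecules at ωB97M-V/def2-TZVP//B3LYP-D3(BJ)/def2-SVP in the gas phase. The blind forecast of 25.0 kcal/mol for the barrier in electronic energy above the separated molecules at ωB97M-V/def2-TZVP//B3LYP-D3(BJ)/def2-SVP in the gas phase came out 1.6 kcal/mol too high, which counts as a hit. For the whole step the calculation gives a reaction energy in electronic energy between the separate, relaxed molecules of the two sides at ωB97M-V/def2-TZVP//B3LYP-D3(BJ)/def2-SVP in the gas phase that comes to -50.5 kcal/mol.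

You have the energies, so turn to the geometry. In the optimised structure you find C1-C8 measuring 2.33 Å at the transition state. The forecast of 2.30 Å for C1-C8 came out 0.03 Å too short, which counts as a hit. And the other new bond? Here you find O4-C6 measuring 2.04 Å. The forecast of 2.10 Å for O4-C6 came out 0.06 Å too long, which counts as a hit. The finished ring has C1-C8 measuring 1.53 Å at the product end of the path and O4-C6 measuring 1.35 Å.

What kind of path links the two ends? The path runs in one stage. By bond order is meant the Wiberg bond order in the IAO basis, by charge the IAO charge, at B3LYP-D3(BJ)/def2-SVP. How is the charge shared between the molecules? The net charges come to a net charge of 0.00 e on partner A at the transition state and a net charge of 0.00 e on partner B at the transition state. Look at O4 on its own, which has -0.82 e on O4 at the reactant end of the path and -0.69 e on O4 at the transition state. Its new neighbour has -0.22 e on C6 at the reactant end of the path and -0.12 e on C6 at the transition state. Inside the partners you read a bond order of 1.31 for C1-S7, a bond order of 2.46 for C8-C6 and a bond order of 1.12 for S7-O4.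

And the two new bonds, how far have they come? The bond order of C1-C8 at the transition state, 0.31, and that of O4-C6, 0.35, are about the same. On average the two forming bonds stand at 31% of their change in bond order at the transition state. C1-C8 and O4-C6 are about equally far along at the transition state, with a synchronicity of 1.00 at the transition state. As for the look of the transition state, the blind forecast that the transition state would be central does not hold: this is an early transition state.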